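`C[CH:7]([N:4]=O)[CH:3](C)[CH2:9]N`

Four bonds are at stake here, C9-N4, C3-C9, C7-N4 and C7-C3: which have to be made, and which broken? Read them off the drawn step: `C[CH:7]([N:4]=O)[CH:3](C)[CH2:9]N>>C/[CH:7]=[CH:3]/C.N[CH2:9][N:4]=O`. The steps of one class all share one pattern of changing bonds between the same elements; in this step a carbon-nitrogen bond forms, a carbon-carbon bond breaks, a carbon-nitrogen bond breaks and a carbon-carbon single bond becomes a double bond; the members are steps that start from one molecule, taken from two public data sets and computed anew. Of a structure only the changing bonds, and which of them have an atom in common, decide on membership; 10 non-hydrogen atoms is the largest member's size.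

What is the reactant? It is one open chain: its backbone runs from a methyl group through C7 and C3 to the methylene carbon C9, which ends in an amino group. C7 bears the nitroso group through N4, and one hydrogen. C3 bears a methyl group and one hydrogen. Which atoms react? N4, C7, C3 and C9 are linked in a row: N4 on C7, C7 on C3, C3 on C9. C9-N4 forms, joining the two ends of that row. C3-C9 breaks, C7-N4 breaks, and C7-C3 rises to a double bond. At the saddle point the reacting atoms form a ring of four atoms. What comes out? Two molecules: a butene, drawn trans, whose C7 and C3 each now bear a methyl group and one hydrogen, and a one-carbon molecule whose C9 now bears the amino group and N4.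

The two barriers told here count from the minimum at the reactant end of the path; in this class one molecule passes through the saddle point; all at B3LYP-D3(BJ)/def2-SVP in the gas phase, the geometries and harmonic frequencies too. Vibrations keep half a quantum each even at absolute zero: the zero-point energy; its change on the way to the saddle point goes into the barrier. This step's barrier is 53.1 kcal/mol in electronic energy and 50.2 kcal/mol with zero-point energy: a correction of -2.9 kcal/mol. In the 387 steps counted for this class the median correction is -2.6 kcal/mol, four in five from -3.4 kcal/mol to -1.6 kcal/mol; this step's correction lies inside that range. The rule to carry over: electronic barrier less 2.6 kcal/mol gives the barrier with zero-point energy, within 1.0 kcal/mol for at least four in five counted steps. 53.1 kcal/mol less 2.6 kcal/mol leaves 50.5 kcal/mol; computed: 50.2 kcal/mol; the gap, 0.3 kcal/mol, lies inside the margin. B3LYP-D3(BJ)/def2-SVP puts this step's electronic barrier too low: on the same geometries ωB97M-V/def2-TZVP gives 65.6 kcal/mol.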